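`O=[C:3]=[CH:4]Cl.CC(C)(C)[CH:2]=[O:8]`

Two bonds form, C4-C2 and C3-O8, and in the same step C4-C3 and C2-O8 each drop to a single bond. The whole change is written `O=[C:3]=[CH:4]Cl.CC(C)(C)[CH:2]=[O:8]>>CC(C)(C)[C@@H:2]1[C@H:4](Cl)[C:3](=O)[O:8]1`. One reactant, `O=[C:3]=[CH:4]Cl`, is chloroketene. Its central carbon, C3, carries no hydrogen and has two double bonds, one to its oxygen atom and one to C4. The end carbon, C4, bears a chlorine atom and one hydrogen atom. The other reactant, `CC(C)(C)[CH:2]=[O:8]`, is pivalaldehyde. Its carbonyl carbon, C2, is double-bonded to O8 and bears one hydrogen atom and a tert-butyl group, whose central carbon is attached to C2 and carries three methyl groups. O8 has no other substituent. The chlorine atom therefore stands on a reacting carbon of one molecule, and the tert-butyl group stands on a reacting carbon of the other.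

The product, `CC(C)(C)[C@@H:2]1[C@H:4](Cl)[C:3](=O)[O:8]1`, contains every atom of both reactants. Its four-membered ring consists of three carbon atoms and one oxygen atom, in the order C2, C4, C3, O8. The ring is a cyclic ester: C3 keeps its oxygen atom as an exocyclic carbonyl group and is also bound to the ring oxygen O8, which now links C3 and C2. The chlorine atom remains on C4, beside its hydrogen atom, and the tert-butyl group remains on C2, beside its hydrogen atom, so these two groups stand on neighbouring ring carbons. The carbonyl carbon C3 lies between C4 and O8. C2 and C4 are both stereocentres in the product as drawn, and each carries four different substituents.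

A card of this reaction's class is counted over 31 reactions that we have computed ourselves, each with a path that joins its two ends; each is, as drawn, a [2+2] cycloaddition of a ketene with a carbonyl compound to a beta-lactone; all of them pair a monosubstituted ketene with an aliphatic aldehyde, come from parent structures in which the group on the ketene's end carbon and the group on the aldehyde's carbonyl carbon are varied, and have 9 to 12 non-hydrogen atoms in all. A barrier counts from the separated molecules; all energies are electronic, at ωB97M-V/def2-TZVP//B3LYP-D3(BJ)/def2-SVP in the gas phase. The card's barriers have a median of 17.9 kcal/mol; eight of ten lie between 11.7 kcal/mol and 23.1 kcal/mol. The card's test on itself: each member is left out in turn and given the median of the others; the mean absolute error is 3.3 kcal/mol, and 48% of the estimates lie within two kcal/mol. This reaction's own estimate, made without it, is 17.8 kcal/mol. Computed for this reaction itself, the barrier is 17.9 kcal/mol. Among the card's barriers this one lies inside the span that holds eight of ten. At 0.1 kcal/mol too low, the estimate's miss is smaller than the card's mean error of 3.3 kcal/mol. At the saddle point, C4-C2 measures 2.10 Å to 2.45 Å in eight of ten of the card's reactions, 2.33 Å by the card's estimate and 2.29 Å in the calculation; C3-O8 measures 1.68 Å to 2.10 Å in eight of ten of the card's reactions, 1.81 Å by the card's estimate and 1.85 Å in the calculation. The saddle point is early, judged by how far the bond changes have come.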